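As drawn, `N[C:3]1=[N:9][CH:7](O)[CH2:5][O:1]1` is a five-membered ring made of O1, C3, N9, C7 and C5. C3 carries an amino group outside the ring and is drawn with a double bond to N9. C7 bears a hydroxyl group and is joined to N9 on one side and to C5 on the other. C5 is a methylene carbon next to O1, and one of its hydrogens is H5. The products are `O[CH2:7][CH:5]=[O:1]` and `N[C:3]#[N:9]`. To reach them, two ring bonds must go: C3-O1 breaks and C7-N9 breaks. In the same step C5-H5 breaks and C7-H5 forms, which moves H5 to the neighbouring carbon. C5-O1 rises to a double bond, and C3 and N9 end up joined by a triple bond in the cyanamide fragment. The reacting atoms form a ring of six atoms at the transition state.

From the structures alone a forecaster expected a costly step. The forecaster reasoned that four bond changes are a lot to ask of a single motion over one saddle point. It reasoned that the amino group on C3 would help the departing fragment and should ease the ring opening somewhat. The forecaster thought that the hydroxyl group would support positive character on C7 as the ring bond to nitrogen stretched. It thought that O1 would take up negative character once freed from C3. The forecaster pictured the ring bonds stretching at the outset, and it expected H5 to slide across only afterwards. Within the hydrogen shift the forecaster expected the old bond at C5 to change before the new bond at C7. The forecaster argued that the shift would fall mostly beyond the saddle point, so that the path should run in two stages over one transition state. It judged that the transition state would be central.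

Two conventions are needed for what follows. For the energies, barriers are counted from the minimum at the reactant end of the path; unless something else is named they are given in electronic energy, in the gas phase, at B3LYP-D3(BJ)/def2-SVP. For the bonds, the bond orders are of Wiberg's kind, in the IAO basis.

Along the path, the place to look at the outset is the pair of ring bonds set against the two bonds to H5: at 49% of the stretch of the path in which the bonds change the electronic energy at B3LYP-D3(BJ)/def2-SVP in the gas phase is 73.2 kcal/mol above the minimum at the reactant end of the path, with C7-H5 at 1.99 Å (bond order 0.05), C5-H5 at 1.13 Å (0.84), C3-O1 at 2.14 Å (0.31), C7-N9 at 2.06 Å (0.41). What remains to be examined is the hydrogen itself, and with it the top of the profile. Close to the summit, at 76% of that stretch the energy is 79.8 kcal/mol, with C7-H5 at 1.68 Å (bond order 0.23), C5-H5 at 1.23 Å (0.62), C3-O1 at 2.47 Å (0.07), C7-N9 at 2.36 Å (0.12).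

The location of the saddle point can be stated directly: the transition state comes at 73% of the stretch of the path in which the bonds change. On its character, the blind forecast that the transition state would be central holds: judged by how far the bond changes have come, the transition state is central.

Next comes the sequence of events. For the ring oxygen bond and the hydrogen, along the path C5-H5 lags behind C3-O1, and along the path C7-H5 lags behind C7-N9. Within the hydrogen transfer itself, the blind forecast that C5-H5 would change before C7-H5 along the path does not hold: along the path C5-H5 and C7-H5 change together. The forecast that the path would run in two stages does not hold: the path runs in one stage.

There remains the height of the climb. The path's own summit corresponds to an 80.0 kcal/mol barrier in electronic energy above the minimum at the reactant end of the path at B3LYP-D3(BJ)/def2-SVP in the gas phase. A single-point evaluation on the same geometries yields an 83.0 kcal/mol barrier in electronic energy above the minimum at the reactant end of the path at ωB97M-V/def2-TZVP//B3LYP-D3(BJ)/def2-SVP in the gas phase. As to the height, the blind forecast of 50.0 kcal/mol for the barrier in electronic energy above the minimum at the reactant end of the path at B3LYP-D3(BJ)/def2-SVP in the gas phase was 30.0 kcal/mol too low.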